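Student: When `C/[C:2]([N:5]=[N+:4]=[N-:6])=[N:3]\c1ccc(Cl)cc1>>C[c:2]1[n:5][n:4][n:6][n:3]1-c1ccc(Cl)cc1` runs, how high is the barrier, and what does the transition state look like?

Tutor: The forecaster pictured a simple in-plane approach of the lone pair on N3 toward N6 as soon as the structures were in view. The azide chain would have to bend toward the angle it needs inside a five-membered ring.

The step drawn here, read from left to right, is an azide-tetrazole ring closure.

Let us read the drawing together. C2 carries the methyl group, a double bond to N3 and a single bond to N5. N3 bears the para-chlorophenyl group. N5, N4 and N6 make up the azide chain, with a formal positive charge on N4 and a formal negative charge on N6 at the free end. N3-N6 forms as a new bond, so a ring closes. The product as drawn is a five-membered ring with the methyl group and the para-chlorophenyl group on neighbouring ring atoms.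

From here the forecaster reasoned that bending the azide would cost energy and that the chain would lose some of its delocalization. It reasoned that the well-placed lone pair on N3 would help, and it expected the aromatic ring and the relief of charge separation to help as well. The forecaster argued that the para-chlorophenyl group would be mildly electron withdrawing and would raise the barrier a little. From these costs and gains the forecaster inferred a single value for the barrier. For the geometry the forecaster expected N3-N6 to be still long at the transition state, with the azide only partly bent. The forecaster reasoned that the product would be considerably more stable than the reactant, and it concluded that the transition state would be early.

Now we can turn to the calculation. Energies need a convention: energies are given in electronic energy with zero-point energy at ωB97M-V/def2-TZVP//B3LYP-D3(BJ)/def2-SVP in the gas phase, unless something else is named, and a barrier is counted from the minimum at the reactant end of the path. The path has a single stage. Its top is a transition state with a single imaginary frequency of 261i cm-1.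

For the climb to that point, the calculation arrives at a barrier in electronic energy with zero-point energy above the minimum at the reactant end of the path at ωB97M-V/def2-TZVP//B3LYP-D3(BJ)/def2-SVP in the gas phase that comes to 14.6 kcal/mol. The blind forecast of 21.0 kcal/mol for the barrier in electronic energy with zero-point energy above the minimum at the reactant end of the path at ωB97M-V/def2-TZVP//B3LYP-D3(BJ)/def2-SVP in the gas phase came out 6.4 kcal/mol too high.

The step as a whole comes with a -16.0 kcal/mol reaction energy in electronic energy with zero-point energy between the minima at the two ends of the path at ωB97M-V/def2-TZVP//B3LYP-D3(BJ)/def2-SVP in the gas phase.

Next comes the geometry of the ring closure. The optimised structure has N3-N6 measuring 2.16 Å at the transition state. The forecast of 2.05 Å for N3-N6 came out 0.11 Å too short, which counts as a hit. The finished ring then has N3-N6 measuring 1.36 Å at the product end of the path.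

To see how the electrons have moved, we need two more definitions: the charges are IAO charges and the bond orders are of Wiberg's kind, in the IAO basis, at B3LYP-D3(BJ)/def2-SVP. The path opens with N3 with a charge of -0.32 e at the reactant end of the path and N6 with a charge of -0.11 e. It goes on to N3 with a charge of -0.24 e at the transition state and N6 with a charge of -0.06 e.

The new link shows a bond order of 0.33 for N3-N6, and N3-N6 has covered 25% of the way to its product bond order. The other ring bonds on the list show a bond order of 1.15 for C2-N5, a bond order of 1.67 for N3-C2 and a bond order of 2.21 for N4-N6.

On the place of this transition state along the path, the blind forecast that the transition state would be early holds: this is an early transition state.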